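`Cc1ccc([C:7](=[CH2:3])/[CH:1]=[CH:8]\[CH3:5])cc1`

Question: for the shift of H5 from C5 to C3 in `[CH2:3]=[C:7](/[CH:1]=[CH:8]\[CH3:5])c1ccc(C)cc1`, follow the computed path from reactant to product and say where the transition state lies, how the two bonds to H5 stand there, and how high the barrier is.

Answer. At the reactant end the molecule is `Cc1ccc([C:7](=[CH2:3])/[CH:1]=[CH:8]\[CH3:5])cc1`. C7 carries the tolyl ring and is drawn with a double bond to the methylene carbon C3. C7 is also joined to C1, C1 is drawn with a double bond to C8, and C8 carries the methyl carbon C5, to which H5 is bonded. The product is `Cc1ccc(/[C:7]([CH3:3])=[CH:1]/[CH:8]=[CH2:5])cc1`. Reading one drawing against the other gives the list of changes. H5-C5 breaks. H5-C3 forms. C7-C3 drops to a single bond and C8-C1 drops to a single bond. C1-C7 rises to a double bond and C5-C8 rises to a double bond. So C3 ends as a methyl group and C5 as a methylene end, with the hydrogen carried across the chain of five carbons.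

Three things are open. Where on the path does the transition state lie? How do the breaking and the forming bond to H5 stand there? How high is the barrier?

Two conventions come in now. For the energies, unless something else is named, an energy here is an electronic energy at B3LYP-D3(BJ)/def2-SVP in the gas phase, and a barrier is counted from the minimum at the reactant end of the path. For the bonds, by bond order is meant the Wiberg bond order in the IAO basis, by charge the IAO charge.

The place to look at near the reactant end is H5 and its two carbon partners, the one it is bonded to and the one it is going to: at 3% of the stretch of the path in which the bonds change the electronic energy at B3LYP-D3(BJ)/def2-SVP in the gas phase is 13.0 kcal/mol above the minimum at the reactant end of the path, with H5-C3 at 2.02 Å (bond order 0.05), H5-C5 at 1.11 Å (0.90).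

Next to look for is the top of the path and the position of H5 between C5 and C3 there. In the calculation, the transition state comes at 49% of the stretch of the path in which the bonds change. Seen by the bonds, judged by how far the bond changes have come, the transition state is central. The same two distances at that place are worth setting side by side: at 49% of the stretch of the path in which the bonds change the electronic energy at B3LYP-D3(BJ)/def2-SVP in the gas phase is 32.1 kcal/mol above the minimum at the reactant end of the path, with H5-C3 at 1.43 Å (bond order 0.46), H5-C5 at 1.43 Å (0.46). On the two bonds to H5, at the transition state, H5-C5 and H5-C3 are about equally far along. As for the shape of the whole change, along the path the bonds change in one stage.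

The height of this top is the barrier, and the path's own level has a barrier in electronic energy above the minimum at the reactant end of the path at B3LYP-D3(BJ)/def2-SVP in the gas phase that comes to 32.1 kcal/mol. A single-point energy on the same geometries yields a barrier in electronic energy above the minimum at the reactant end of the path at ωB97M-V/def2-TZVP//B3LYP-D3(BJ)/def2-SVP in the gas phase that comes to 36.8 kcal/mol.

What remains is the product side, where the question is again where H5 stands relative to its old and its new carbon: at 95% of the stretch of the path in which the bonds change the electronic energy at B3LYP-D3(BJ)/def2-SVP in the gas phase is 13.8 kcal/mol above the minimum at the reactant end of the path, with H5-C3 at 1.11 Å (bond order 0.89), H5-C5 at 2.01 Å (0.06).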